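Look at the drawing with me: `[N-:2]=[N+:7]=[O:9].COB(OC)[CH:5]=[CH2:1]>>COB(OC)[C@@H:5]1[N:2]=[N:7][O:9][CH2:1]1`. On C5 you find the boron atom with its two methoxy groups, and C1, its neighbour, is a bare methylene end. In the other molecule N2 stands at one end of the chain, O9 stands at the other, and N7 sits between them. Partner A is `[N-:2]=[N+:7]=[O:9]`, which bears N2, N7 and O9, and partner B is `[CH2:1]=[CH:5]B(OC)OC`, which bears C1 and C5. As drawn, from left to right, this step is a 1,3-dipolar cycloaddition of nitrous oxide to an alkene.

Which bonds have to form? O9-C1 forms and N2-C5 forms, so a five-membered ring closes. What else must change? C1-C5 drops to a single bond, and O9-N7 drops to a single bond. Keep one convention in mind for what comes: charges are IAO charges and bond orders are Wiberg bond orders in the IAO basis, at B3LYP-D3(BJ)/def2-SVP.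

What might you foresee from the structures alone? The forecaster reasoned that bending partner A and building partial bonds would cost a great deal before any stabilization came back. The forecaster argued that the empty p orbital on boron would help somewhat. The forecaster expected O9-C1 to lead, since electron density pushed toward C5 would be stabilized by the boron group. Bonding at C5 first would put charge on an unstabilized C1. So the forecaster expected N2-C5 to be the longer distance and O9-C1 to be further along.

Now open up the saddle point. What do you see in the two new bonds? The optimised structure has lengths of 2.01 Å for O9-C1 and 2.06 Å for N2-C5 at the transition state. For the oxygen end, the forecast of 2.05 Å for O9-C1 was 0.04 Å too long, which counts as a hit. The forecast of 2.25 Å for N2-C5 was 0.19 Å too long.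

How far have the new bonds come? The bond order of O9-C1 at the transition state, 0.38, and that of N2-C5, 0.41, are about the same. The two forming bonds have made 42% of their change in bond order on average at the transition state. The blind forecast that O9-C1 would be further along than N2-C5 at the transition state stays open: the calculation does not settle it. In the bonds that give way, you find C1-C5 with a bond order of 1.46 at the transition state and O9-N7 with a bond order of 1.38. Where does this put the saddle point between reactant and product? The transition state is central. Does the path hold a stop along the way? The path has a single stage.

You can now ask about energies. Unless something else is named, an energy here is an electronic energy at ωB97M-V/def2-TZVP on geometries from B3LYP-D3(BJ)/def2-SVP in the gas phase and a barrier is counted from the separated molecules. How high is the climb? The calculation arrives at a 25.3 kcal/mol barrier in electronic energy above the separated molecules at ωB97M-V/def2-TZVP//B3LYP-D3(BJ)/def2-SVP in the gas phase. The blind forecast of 26.0 kcal/mol for the barrier in electronic energy above the separated molecules at ωB97M-V/def2-TZVP//B3LYP-D3(BJ)/def2-SVP in the gas phase was 0.7 kcal/mol too high, which counts as a hit.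

What does it cost to bend each partner into shape? The electronic distortion energy of partner A at B3LYP-D3(BJ)/def2-SVP in the gas phase, 34.6 kcal/mol, is larger than that of partner B, 6.2 kcal/mol. Against that bill stands an electronic interaction energy of -20.8 kcal/mol between the two distorted partners at the transition state at B3LYP-D3(BJ)/def2-SVP in the gas phase.

And where does the step end? It closes on a -10.8 kcal/mol reaction energy in electronic energy between the separate, relaxed molecules of the two sides at ωB97M-V/def2-TZVP//B3LYP-D3(BJ)/def2-SVP in the gas phase.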